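`Br[C:4]([CH:1]=[CH2:2])=[CH2:8].CO/[CH:6]=[CH:3]/[N+](=O)[O-]`

Six carbon atoms make up the ring in which the bonds change: C1, C2, C3, C6, C8 and C4. The diene `[CH2:2]=[CH:1][C:4](=[CH2:8])Br` supplies C2, C1, C4 and C8, with bromine on C4; the alkene `CO/[CH:6]=[CH:3]/[N+](=O)[O-]` supplies C3, which bears the nitro group, and C6, which bears the methoxy group. C2-C3 forms and C8-C6 forms, and a six-membered carbocycle results, `CO[C@@H:6]1[CH2:8][C:4](Br)=[CH:1][CH2:2][C@H:3]1[N+](=O)[O-]`. Within the diene, C2-C1 drops to a single bond, C4-C8 drops to a single bond, and C1-C4 rises to a double bond. In the alkene, C3-C6 drops to a single bond. The transition state is the exo one.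

How high is this one saddle point, and how does the answer depend on the kind of energy quoted and on the point from which the climb is counted? A convention comes first: energies are given in electronic energy at ωB97M-V/def2-TZVP//B3LYP-D3(BJ)/def2-SVP in the gas phase, unless something else is named, and a barrier is counted from the separated molecules. On that footing the calculation gives a barrier in electronic energy above the separated molecules at ωB97M-V/def2-TZVP//B3LYP-D3(BJ)/def2-SVP in the gas phase that comes to 22.1 kcal/mol.

The kind of energy is varied next. Zero-point energy is the vibrational energy that a molecule keeps even in its ground vibrational state. With this term included, the computed value is a barrier in electronic energy with zero-point energy above the separated molecules at ωB97M-V/def2-TZVP//B3LYP-D3(BJ)/def2-SVP in the gas phase that comes to 23.5 kcal/mol. The thermal terms then lead to a barrier in enthalpy above the separated molecules at ωB97M-V/def2-TZVP//B3LYP-D3(BJ)/def2-SVP in the gas phase that comes to 22.8 kcal/mol. What does the step to free energy do? The harmonic treatment yields a barrier in free energy (harmonic, 1 atm) above the separated molecules at ωB97M-V/def2-TZVP//B3LYP-D3(BJ)/def2-SVP in the gas phase that comes to 37.2 kcal/mol. Treating the low modes separately, the same saddle point shows a barrier in free energy (low modes after Grimme, 1 atm) above the separated molecules at ωB97M-V/def2-TZVP//B3LYP-D3(BJ)/def2-SVP in the gas phase that comes to 37.7 kcal/mol. A change of standard state leaves a barrier in free energy (low modes after Grimme, 1 M) above the separated molecules at ωB97M-V/def2-TZVP//B3LYP-D3(BJ)/def2-SVP in the gas phase that comes to 35.8 kcal/mol.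

The starting point of the count is the remaining choice. From which other point can the climb be counted? With the second starting point, the optimised structures give a barrier in electronic energy above the complex of the two partners at ωB97M-V/def2-TZVP//B3LYP-D3(BJ)/def2-SVP in the gas phase that comes to 26.3 kcal/mol. In free energy, that second zero gives a barrier in free energy (low modes after Grimme, 1 atm) above the complex of the two partners at ωB97M-V/def2-TZVP//B3LYP-D3(BJ)/def2-SVP in the gas phase that comes to 28.9 kcal/mol. How far apart do the two zeros lie at the level of the geometries? There, counted from the complex of the two partners the barrier in electronic energy at B3LYP-D3(BJ)/def2-SVP in the gas phase is 6.1 kcal/mol higher than counted from the separated molecules. The depth of the complex is no sharp number here: in a double-zeta basis close partners borrow each other's basis functions, and that lowers both the complex and the transition state by a few kcal/mol against the separated molecules.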